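Could you walk me along the path of this reaction, from one end to the other?

Gladly, and we start with the ring of five atoms in which the bonds change, in the reaction as drawn: `C=C/[CH:8]=[N+:7](/C)[CH2-:6].COC[CH:4]=[CH2:1]>>C=C[C@H:8]1[N:7](C)[CH2:6][C@@H:4](COC)[CH2:1]1`. Going round, that ring runs C8, N7, C6, C4, C1. The step drawn here, read from left to right, is a 1,3-dipolar cycloaddition of an azomethine ylide to an alkene.

One partner, `C=C/[CH:8]=[N+:7](\[CH2-:6])C`, carries a formal plus charge on N7 and a formal minus charge on C6. N7 also bears a methyl group, and C8, doubly bonded to N7, bears a vinyl group. The other partner, `[CH2:1]=[CH:4]COC`, has a double bond between C4 and C1, and C4 bears the methoxymethyl group. C1 carries only hydrogens. Each new bond joins one end of that double bond to one end of the other partner: C1 goes to C8, and C4 goes to C6. In `C=C[C@@H:8]1[CH2:1][C@H:4](COC)[CH2:6][N:7]1C` the five atoms are closed into a ring, with the vinyl group still on C8, the methyl group on N7 and the methoxymethyl group on C4. The formal charges on N7 and C6 are gone there.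

Two bonds form, C8-C1 and C6-C4. C8-N7 drops to a single bond, and so does C1-C4. The transition state on this path is exo, with the methoxymethyl group as the reference group.

For the bonds, the charges are IAO charges and the bond orders are of Wiberg's kind, in the IAO basis. For the energies, unless something else is named, barriers are counted from the complex of the two partners and given in electronic energy, in the gas phase, at B3LYP-D3(BJ)/def2-SVP.

Now keep your eye on the gap between C8 and C1 and the one between C6 and C4. Once 4% of the stretch of the path in which the bonds change lies behind, the electronic energy at B3LYP-D3(BJ)/def2-SVP in the gas phase has come to 1.4 kcal/mol above the complex of the two partners; C8-C1 measures 2.82 Å (bond order 0.08), C6-C4 measures 2.76 Å (0.09).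

Where does the transition state lie? The transition state is reached at 36% of the stretch of the path in which the bonds change.

How high is the barrier at that point? The calculation finds a barrier that comes to 3.9 kcal/mol above the complex of the two partners, in electronic energy at B3LYP-D3(BJ)/def2-SVP in the gas phase. Beside it stands a barrier that comes to 5.0 kcal/mol above the complex of the two partners, in electronic energy at ωB97M-V/def2-TZVP//B3LYP-D3(BJ)/def2-SVP in the gas phase.

How far have the two forming bonds come at the transition state? The two forming bonds have made 25% of their change in bond order at the transition state, on average: by that measure (under 40% early, over 60% late) it is early; where it lies on the way, in per cent of the stretch, is another measure. As for the path as a whole, the path runs in one stage.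

Now look again at C8-C1 and C6-C4, at a point on the product side of the transition state. Once 99% of the stretch of the path in which the bonds change lies behind, the electronic energy at B3LYP-D3(BJ)/def2-SVP in the gas phase has come to 41.4 kcal/mol below the complex of the two partners; C8-C1 measures 1.70 Å (bond order 0.91), C6-C4 measures 1.61 Å (0.95). The path goes on beyond the point at 99% of that stretch: the energy there is still 12.6 kcal/mol above the minimum at the product end of the path. The step comes out with a reaction energy of -54.0 kcal/mol between the minima at the two ends of the path, in electronic energy at B3LYP-D3(BJ)/def2-SVP in the gas phase. For steps of this kind the more reliable ωB97M-V/def2-TZVP puts the reaction energy about 9 kcal/mol lower than B3LYP-D3(BJ)/def2-SVP does, which would make it about -63 kcal/mol for this step.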